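On seeing `NC(=O)ON=C(N)N` set beside `NC1(N)OC2(N)ON12`, the forecaster thought of two double bonds adding across each other inside one molecule. The labelled reaction is `N[C:5](O[N:6]=[C:8](N)N)=[O:1]>>N[C:5]12O[N:6]1[C:8](N)(N)[O:1]2`. C5 is the carbon of the carbamate and O1 is its doubly bonded oxygen. N6 is doubly bonded to C8, and C8 carries two amino groups. A single oxygen atom already links C5 to N6, and it stays where it is.

What must happen can be read off the drawing. C5-N6 forms and C8-O1 forms. C5-O1 drops to a single bond, and C8-N6 drops to a single bond. The product has a three-membered ring of carbon, oxygen and nitrogen, joined along one edge to a four-membered ring.

How high would the barrier be? The forecaster reasoned that an addition of two double bonds face to face should be disfavoured by its orbitals. It reasoned that the one-atom tether would forbid a twisted approach that could ease this. The forecaster argued that both double bonds should be stabilised by delocalisation from their neighbouring heteroatoms, and that they would resist being opened. The forecaster pictured the amino groups on C8 twisting and pyramidalising, and it thought that the carbamate nitrogen would give up its conjugation. From all this a very high barrier was expected.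

Where on the path would the saddle point lie? The forecaster judged that the small fused bicycle should stand high above the reactant in energy. It inferred that the transition state should therefore look like the product.

How long would the two new bonds be there? Both were expected to be fairly short already. The forecaster reasoned that C5-N6 closes the tiny ring and would have to bend the oxygen-nitrogen linkage sharply. It expected this bond to be the somewhat longer and less developed of the two.

Now to the calculation, beginning with the geometry of the saddle point, where the reacting atoms form a ring of four atoms. The optimised structure has C5-N6 at 1.50 Å at the transition state. The forecast of 1.88 Å for C5-N6 was 0.38 Å too long. For reference, the same contact stands as C5-N6 at 1.45 Å at the product end of the path.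

The other new bond comes next. At the saddle point the calculation finds C8-O1 at 1.83 Å at the transition state. On this distance, the forecast of 1.80 Å for C8-O1 was 0.03 Å too short, which counts as a hit. The finished bond appears as C8-O1 at 1.48 Å at the product end of the path.

How far have the bonds come, counted in bond order? One convention is needed here: the charges are IAO charges and the bond orders are of Wiberg's kind, in the IAO basis, at B3LYP-D3(BJ)/def2-SVP. By that count, the bond order of C5-N6 at the transition state, 0.76, is larger than that of C8-O1, 0.45. Set against the whole change, C5-N6 stands at 88% of its change in bond order at the transition state, and C8-O1 stands at 54% of its change in bond order. The forecast that C5-N6 would be the longer and less developed of the two new bonds does not hold. The two former double bonds show a C5-O1 bond order of 1.14 and a C8-N6 bond order of 0.98. Over both new bonds, the two forming bonds have made 71% of their change in bond order on average. As to the place of the saddle point on the path, the blind forecast that the transition state would be late holds: the saddle point is late.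

What does the charge on the reacting atoms do along the way? O1 carries a charge of -0.50 e on O1 at the reactant end of the path and then a charge of -0.59 e on O1 at the transition state. C8 carries a charge of 0.37 e on C8 at the reactant end of the path and then a charge of 0.46 e on C8 at the transition state.

The energies remain, and they need their convention: the level is ωB97M-V/def2-TZVP//B3LYP-D3(BJ)/def2-SVP in the gas phase and the energies are given in electronic energy, unless something else is named; a barrier is counted from the minimum at the reactant end of the path. Between the two ends the computed path has a reaction energy of 48.5 kcal/mol in electronic energy between the minima at the two ends of the path at ωB97M-V/def2-TZVP//B3LYP-D3(BJ)/def2-SVP in the gas phase. The climb to the saddle point comes out as a barrier in electronic energy above the minimum at the reactant end of the path at ωB97M-V/def2-TZVP//B3LYP-D3(BJ)/def2-SVP in the gas phase that comes to 54.1 kcal/mol. The blind forecast of 64.0 kcal/mol for the barrier in electronic energy above the minimum at the reactant end of the path at ωB97M-V/def2-TZVP//B3LYP-D3(BJ)/def2-SVP in the gas phase was 9.9 kcal/mol too high.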